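In `CC(C)(C)OC(=O)[CH:8]=[N+:9]=[N-:5].[CH:6]#[CH:3]>>CC(C)(C)OC(=O)[C@@H:8]1[N:9]=[N:5][CH:3]=[CH:6]1` the bonds to be made are C8-C6 and N5-C3. Each of them joins an end of the diazo chain to one carbon of the triple bond: C8 goes to C6, and N5 goes to C3. The diazo compound is `CC(C)(C)OC(=O)C=[N+]=[N-]`, the tert-butyl ester of diazoacetic acid, and the alkyne is `C#C`, ethyne. The step drawn here, read from left to right, is a 1,3-dipolar cycloaddition of a diazo compound to an alkyne.

The chain of C8, N9 and N5 is drawn with a double bond from C8 to N9 and a second double bond from N9 to N5. N9 carries a formal positive charge and N5 a formal negative charge. C8 bears one hydrogen and the ester group, attached through its carbonyl carbon, and the tert-butyl group sits on the ester oxygen. The ester group thus stands directly on a reacting atom. N5 is the open end of the chain and bears no substituent. In the alkyne, C6 and C3 are joined by the triple bond, and each bears one hydrogen and nothing else.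

Reading across the arrow, C8-C6 forms and N5-C3 forms, both in the same step as drawn. C8-N9 drops to a single bond, and C6-C3 drops to a double bond. N9-N5 is drawn as a double bond on both sides of the arrow. The formal charges on N9 and N5 are gone in the product, which is drawn neutral. The atoms C8, N9, N5, C3 and C6 are now linked in one ring, `CC(C)(C)OC(=O)[C@H:8]1[CH:6]=[CH:3][N:5]=[N:9]1`. In this ring C8 has four single bonds, to its hydrogen, to the ester carbon, to N9 and to C6, and it is drawn as a stereocentre. C3 and C6 each still bear their hydrogen, and the ester group stays on C8. At the saddle point of this step the reacting atoms form a ring of five atoms, and the ester carbonyl group is s-trans to the reacting C8-N9 double bond.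

Energies are electronic, at B3LYP-D3(BJ)/def2-SVP in the gas phase, counted from the complex of the two partners; how far a bond has come means the share made of its change in Wiberg bond order between the path's two ends. This step's barrier is 19.1 kcal/mol and its reaction energy -42.1 kcal/mol. The saddle point in numbers: C8-C6 2.19 Å (bond order 0.32) and N5-C3 2.27 Å (bond order 0.29). The 233 steps of its class, computed alike, have a median of 27% for how far the two forming bonds have come at the saddle point, and eight of ten lie between 23% and 30%; here it is 29% on the mean: this step lies at the upper edge of that span, within a point of its end. Of these steps the half with a reaction energy of -44.0 kcal/mol or under has its saddle points at a median of 25%, the other half at 28%: in this class the bonds have come less far at the saddle points of the more downhill steps; this step is of the less downhill half. Beside two other classes computed alike, from the most downhill on, each with its median reaction energy and the median of how far the bonds have come at its saddle points: this step's own class, 233 steps: -44.0 kcal/mol, 27%; 32 steps of the kind a cycloreversion of a primary ozonide to a carbonyl oxide and a carbonyl compound: -10.1 kcal/mol, 54%; 54 steps of the kind an ester pyrolysis (syn elimination of an acid from a carboxylic or carbonic ester): +9.6 kcal/mol, 53%. In this step's class the bonds have come within 4 points of the class's median in eight of ten or more of the steps: so much to allow for on a next step of the class; less far the more downhill that next step is.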